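Look at `CCC(N)=C(C)C` with me and picture somebody who has only the drawn structures and no computer. The forecaster thought at once of two hydrogens leaving as one molecule. You can read the rest off the labelled reaction, `C[C:1](=[C:6](N)[CH2:9]C)[CH3:3]>>C[C:1](/[C:6](N)=[CH:9]/C)=[CH2:3].[H][H]`. H9 sits on C9, and H3 sits on C3. C9-H9 breaks, C3-H3 breaks, and H9-H3 forms. Trace the atoms round from H9 to C9, C6, C1, C3 and H3, and you have the six reacting atoms, with the amino group standing on C6. The products are the diene `C=C(C)/C(N)=C/C` and the hydrogen molecule `[H][H]`.

How costly did that look to the forecaster? The forecaster reasoned that an open chain like this one would get nothing special in return for giving up its hydrogens. It reasoned that two strong bonds from carbon to hydrogen would have to be stretched before the new bond between the hydrogens could pay anything back. The forecaster thought the amino group and the extra methyl group might take a little off the cost, but it expected them to leave the character of the step unchanged. A very costly step was therefore expected.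

And the geometry? The forecaster expected C9-H9 to be clearly stretched at the saddle point. It expected the two hydrogens to stand already close to each other, yet further apart than they would in the free molecule. The forecaster judged that the bond orders should lie near the middle of their change, and it guessed a central transition state.

Now turn to the calculation, geometry to begin with. What does the optimised saddle point look like? The reacting atoms form a ring of six, and the structure has a single imaginary frequency of 1550i cm-1. Start with the new bond: the two hydrogens show an H9-H3 distance of 1.08 Å at the transition state, against an H9-H3 distance of 0.76 Å at the product end of the path. The blind forecast of 0.98 Å for H9-H3 at the transition state was 0.10 Å too short, which counts as a hit. Next take the bond on the carbon beside the amino-bearing C6. It starts from a C9-H9 distance of 1.10 Å at the reactant end of the path, and the saddle point has a C9-H9 distance of 1.52 Å at the transition state. On this length, the forecast of 1.50 Å for C9-H9 was 0.02 Å too short, which counts as a hit. What about its partner at the other end of the chain? There C9-H9 at the transition state, 1.52 Å, and C3-H3, 1.54 Å, are about the same.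

How far has each bond come? A word on bookkeeping before you read on: the charges are IAO charges and the bond orders are of Wiberg's kind, in the IAO basis. By that count, H9-H3 has made 44% of its change in bond order at the transition state, and C9-H9 has made 54% of its change in bond order. For the remaining bond, C3-H3 has made 54% of its change in bond order. Over the whole set, the three forming and breaking bonds have made 51% of their change in bond order on average. As for the course of the path, the path runs in one stage. Where, then, does the saddle point lie between the two ends? The blind forecast that the transition state would be central holds: the saddle point is central.

That leaves the energy, and you need the convention for it: unless something else is named, an energy here is an electronic energy at B3LYP-D3(BJ)/def2-SVP in the gas phase, and a barrier is counted from the minimum at the reactant end of the path. What does the reaction cost from one end to the other? The computed path has a 31.2 kcal/mol reaction energy in electronic energy between the minima at the two ends of the path at B3LYP-D3(BJ)/def2-SVP in the gas phase. How high is the climb at the other two levels? One of them returns a barrier of 85.1 kcal/mol in electronic energy above the minimum at the reactant end of the path at M06-2X/def2-TZVP//B3LYP-D3(BJ)/def2-SVP in the gas phase. The other returns a barrier of 85.0 kcal/mol in electronic energy above the minimum at the reactant end of the path at ωB97M-V/def2-TZVP//B3LYP-D3(BJ)/def2-SVP in the gas phase. At the level of the geometry itself the saddle point stands for a barrier of 77.8 kcal/mol in electronic energy above the minimum at the reactant end of the path at B3LYP-D3(BJ)/def2-SVP in the gas phase. For this height, the blind forecast of 68.0 kcal/mol for the barrier in electronic energy above the minimum at the reactant end of the path at B3LYP-D3(BJ)/def2-SVP in the gas phase was 9.8 kcal/mol too low.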